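`O=[C:6](OC[C:5](O)=[O:7])[OH:1]`

Groups first: in this open-chain molecule C5 is the carbon of a carboxylic acid, with a hydroxy group, the double-bonded O7 and a methylene on it, and C6 is the carbon of a carbonic half ester, with the hydroxy oxygen O1, a carbonyl oxygen and the ester oxygen on it. The methylene and the ester oxygen link C5 to C6 as a bridge of two atoms. The reaction as drawn: `O=[C:6](OC[C:5](O)=[O:7])[OH:1]>>O=[C:6]1OC[C:5](O)([OH:1])[O:7]1`. Two carbon-oxygen bonds form, a carbon-oxygen bond breaks and a carbon-oxygen double bond becomes a single bond: this step and the other members of its class, steps that start from one molecule, taken from two public data sets and computed anew, share this pattern of bonds. The class takes in which changing bonds share an atom and leaves out all else in a structure; in size the members go up to 10 non-hydrogen atoms. O1 changes carbon: C6-O1 breaks and C5-O1 is the new bond. O7 now bridges C5 and C6: C6-O7 forms, and C5-O7 drops to a single bond. The bonds in play join C5, C6, O1 and O7, and at the saddle point these reacting atoms form a ring of four atoms. What is new in the product `O=[C:6]1OC[C:5](O)([OH:1])[O:7]1` is a ring of five atoms, a cyclic carbonate. C5 now bears two hydroxy groups, O7 and the methylene, and C6 bears O7, the ester oxygen and its carbonyl oxygen. Measured from the minimum at the reactant end of the path, the two barriers share one level, B3LYP-D3(BJ)/def2-SVP in the gas phase, which also gave geometries and harmonic frequencies; in this class one molecule passes through the saddle point. Zero-point energy is what a molecule's vibrations keep at absolute zero; a barrier takes in its change from starting point to saddle point. This step's barrier is 63.8 kcal/mol in electronic energy and 62.6 kcal/mol with zero-point energy: a correction of -1.2 kcal/mol. Over 65 counted steps of the class: a median correction of -1.8 kcal/mol, -3.2 kcal/mol to -1.1 kcal/mol for four in five; this step's correction lies inside that range. To estimate a further step of this class, take 1.8 kcal/mol off its electronic barrier and expect to be within 1.4 kcal/mol, as for at least four in five counted steps. Checked on this step itself: 62.0 kcal/mol from the rule, 62.6 kcal/mol from the calculation, a distance of 0.6 kcal/mol, inside the margin.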